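At the reactant end of the path, every bond of both partners stands as drawn on the left of the reaction: `C/[N+:7]([CH2-:6])=[CH:9]/C.CC(=O)OC[C:3]#[C:2]C>>CC(=O)OC[C:3]1=[C:2](C)[CH2:6][N:7](C)[C@@H:9]1C`. As drawn, from left to right, this step is a 1,3-dipolar cycloaddition of an azomethine ylide to an alkyne. In `C/[N+:7]([CH2-:6])=[CH:9]/C`, N7 carries the positive formal charge and a methyl group, and it is double-bonded to C9, which bears one hydrogen and a second methyl group. C6 is a methylene end with the negative formal charge, joined to N7 by a single bond. In `CC(=O)OC[C:3]#[C:2]C`, C3 and C2 are joined by a triple bond. C2 bears a methyl group, and C3 bears a methylene group that links it to the ester group.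

Two bonds form: C9-C3 and C6-C2. The drawn product, `CC(=O)OC[C:3]1=[C:2](C)[CH2:6][N:7](C)[C@@H:9]1C`, contains a ring of five atoms: C2, C3, C9, N7 and C6. In that ring, C9-N7 drops to a single bond, and C3 and C2 are joined by a double bond. N7 carries three single bonds and no formal charge in the product, and C9 is a stereocentre there. The ester group stands outside the ring, on the methylene group at C3. The methyl group on C2 also stands outside the ring. These are the structural changes to follow along the path.

Here the level is B3LYP-D3(BJ)/def2-SVP in the gas phase, energies are told in electronic energy and a barrier is measured from the complex of the two partners, save where something else is named. The bond orders are of Wiberg's kind, in the IAO basis and the charges are IAO charges. Along the path the bonds change in one stage.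

Where does the transition state lie on the path? The transition state comes at 31% of the stretch of the path in which the bonds change. The atoms to look at there are C9 and C3, and C6 and C2. 31% into the stretch of the path in which the bonds change, the electronic energy at B3LYP-D3(BJ)/def2-SVP in the gas phase stands at 6.6 kcal/mol above the complex of the two partners; C9-C3 is 2.49 Å long (bond order 0.20), C6-C2 is 2.45 Å long (0.23).

How high is the barrier? The calculation gives a 6.6 kcal/mol barrier above the complex of the two partners, in electronic energy at B3LYP-D3(BJ)/def2-SVP in the gas phase. Beside it stands a 7.3 kcal/mol barrier above the complex of the two partners, in electronic energy at ωB97M-V/def2-TZVP//B3LYP-D3(BJ)/def2-SVP in the gas phase.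

How far have the bond changes come at the transition state? Judged by how far the bond changes have come at the transition state, 21% on average (under 40% early, over 60% late), the transition state is early; the per cent of the stretch says where it lies on the way, which is another measure.

The ring atoms C9 and C3, and C6 and C2, are again the ones to look at. 98% into the stretch of the path in which the bonds change, the electronic energy at B3LYP-D3(BJ)/def2-SVP in the gas phase stands at 52.1 kcal/mol below the complex of the two partners; C9-C3 is 1.62 Å long (bond order 0.93), C6-C2 is 1.56 Å long (0.97). The point at 98% of that stretch is not the path's end: its energy stands 23.6 kcal/mol above the minimum at the product end of the path. The step comes out with a -75.7 kcal/mol reaction energy between the minima at the two ends of the path, in electronic energy at B3LYP-D3(BJ)/def2-SVP in the gas phase.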